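Which bonds change when `N#C[C:1]1=[C:5](C#N)[C@@H:8]2[CH2:11][CH2:6][C@H:4]1[CH:9]=[C:2]2c1ncco1>>N#C[c:1]1[c:5](C#N)[cH:8][c:2](-c2ncco2)[cH:9][cH:4]1.[CH2:11]=[CH2:6]` runs from left to right, and how high is the barrier of this step?

As drawn, from left to right, this step is a retro-Diels-Alder loss of an alkene from a bicyclooctadiene to an arene.

Two bonds have to be broken, C8-C11 and C4-C6. What has to be made is no link between separate atoms but a double bond: C6-C11, a single bond in the reactant, rises to a double bond, and these two carbons leave as ethene, `[CH2:11]=[CH2:6]`. In the reactant, `N#C[C:5]1=[C:1](C#N)[C@@H:4]2[CH:9]=[C:2](c3ncco3)[C@H:8]1[CH2:11][CH2:6]2`, C8 and C4 are the two bridgehead carbons, each with one hydrogen, and the bridge of two methylene groups, C11 and C6, joins them. Beside that bridge stands a six-membered ring of C1, C5, C8, C2, C9 and C4. C5-C1 and C9-C2 are its two double bonds. C1 and C5 each carry a cyano group. C2 carries an oxazole ring, joined through the carbon that stands between the ring's oxygen and nitrogen. In the product, `N#C[c:1]1[cH:4][cH:9][c:2](-c2ncco2)[cH:8][c:5]1C#N`, those six carbons make up a benzene ring. C8-C5, C8-C2, C1-C4 and C4-C9 are single in the reactant and gain double-bond character. The two cyano groups now stand on the neighbouring ring carbons C1 and C5, and C8 lies between C5 and the oxazole-bearing C2. C4, C8 and C9 are the ring carbons that bear hydrogen.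

Barriers are told in electronic energy, at B3LYP-D3(BJ)/def2-SVP; every structure stays as optimised in the gas phase; a solvent model changes the energy alone; as its zero a barrier has the reactant at its lowest located minimum. In the gas phase this step's barrier is 31.0 kcal/mol; in a conductor-like polarizable continuum model of acetonitrile it is 30.2 kcal/mol: the change of medium shifts the barrier by -0.8 kcal/mol. Taking the 158 counted steps of the class together, the barrier shifts by a median of -0.7 kcal/mol, in eight of ten steps by -1.2 kcal/mol to -0.1 kcal/mol; this step is one of the counted; it lies within that span. Turning to a further step of this class, the barrier in the conductor-like model of acetonitrile is estimated as the one in the gas phase less 0.7 kcal/mol; the margin that goes with the estimate is 0.6 kcal/mol, the farthest that the span runs from its median; that margin is on the change of medium alone; more than half of the median shift is margin here (0.6 kcal/mol of 0.7 kcal/mol): the direction carries to a further step, the size much less so. Carried out on this step, the rule gives 31.0 kcal/mol less 0.7 kcal/mol, that is 30.3 kcal/mol, while the conductor-like model of acetonitrile gives 30.2 kcal/mol, so that 0.1 kcal/mol lies between the two, inside the margin; without the 0.7 kcal/mol of the rule the gap is 0.8 kcal/mol.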